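Notes to self on the methyl shift in `[CH3:8][C:7](=O)/[CH:4]=[CH:6]\ON`. The forecaster thought at once of a thermal shift of a methyl group from one end of a three-carbon unit to the other. To the forecaster, a saturated migrating carbon would have no lone pair and no pi system with which to grip both termini together. It reasoned that C8 would sit partly bonded to both C7 and C6, and that the barrier should therefore be very high. The forecaster argued that the aminooxy group on C6 and the carbonyl oxygen on C7 could soften the barrier somewhat, but that they could not remove its cause. The forecaster judged that the two partial bonds would be long and alike in length, so it guessed a central transition state. It expected the forming contact to C6 to be the shorter of the two and the breaking contact to C7 the longer.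

What the drawings say on their own, with labels: `NO/[CH:6]=[CH:4]\[C:7](=O)[CH3:8]>>NO[CH:6]([CH:4]=[C:7]=O)[CH3:8]`. In the reactant the methyl carbon C8 is bonded to the carbonyl carbon C7, C7 is bonded to C4, and C4 is doubly bonded to C6, which carries the aminooxy oxygen. In the product `[CH3:8][CH:6]([CH:4]=[C:7]=O)ON` C8 sits on C6. So C8-C6 forms and C8-C7 breaks. C7-C4 rises to a double bond, which gives the ketene unit, and C6-C4 drops to a single bond. The four reacting atoms C8, C7, C4 and C6 make a ring of four at the transition state.

Now the geometry of that ring. The calculation gives 2.19 Å for C8-C6 and 2.04 Å for C8-C7 at the transition state. The forecaster's guess that the forming contact would be the shorter of the two does not hold. Before any bond orders, a definition: by bond order is meant the Wiberg bond order in the IAO basis, by charge the IAO charge, at B3LYP-D3(BJ)/def2-SVP on the data set's geometries. For the two bonds to the methyl carbon the calculation gives C8-C6 with a bond order of 0.37 at the transition state and C8-C7 with a bond order of 0.43. The backbone of the ring shows C7-C4 with a bond order of 1.45 and C6-C4 with a bond order of 1.19. As shares of the change between the reactant and product pictures: C8-C6 has made 37% of its change in bond order, and C8-C7 has made 56% of its change in bond order. For the pair: on average the two forming and breaking bonds stand at 46% of their change in bond order. The calculation also gives a synchronicity of 0.79 at the transition state. The charges in the ring come out as -0.55 e on C8 at the transition state, 0.40 e on C7 and 0.22 e on C6.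

Next the energies, and the convention for them: the level is B3LYP-D3/TZVP in the gas phase and the energies are given in electronic energy, unless something else is named; a barrier is counted from the reactant as the data set optimised it on its own. Bond orders and charges are ours, at B3LYP-D3(BJ)/def2-SVP on the geometries of the RGD1 data set; the energies are that set's own, at B3LYP-D3/TZVP; the set assigned the saddle point to this reaction with a trained classifier, and it reports no path followed from it at a DFT level. For the forward direction the calculation gives a barrier of 72.3 kcal/mol in electronic energy at B3LYP-D3/TZVP in the gas phase (above the reactant as the data set optimised it on its own). Between the two sides it gives a reaction energy of 8.7 kcal/mol in electronic energy at B3LYP-D3/TZVP in the gas phase (between the molecules of the two sides, each as the data set optimised it on its own). For the way back it gives a 63.6 kcal/mol reverse barrier in electronic energy at B3LYP-D3/TZVP in the gas phase (above the product as the data set optimised it on its own).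

The verdicts, item by item. On the position of the saddle point: the blind forecast that the transition state would be central holds: the saddle point is central. On the forming bond: the blind forecast of 2.15 Å for C8-C6 at the transition state was 0.04 Å too short, which counts as a hit. On the breaking bond: the forecast of 2.22 Å for C8-C7 was 0.18 Å too long. On the height of the barrier: the blind forecast of 62.0 kcal/mol for the barrier in electronic energy at B3LYP-D3/TZVP in the gas phase (above the reactant as the data set optimised it on its own) was 10.3 kcal/mol too low.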